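Two bonds have to be made in `C/[CH:2]=[N+:4](/C)[O-:6].CCC(=O)/[CH:8]=[CH:7]\C>>CCC(=O)[C@@H:8]1[O:6][N:4](C)[C@H:2](C)[C@@H:7]1C`: C2-C7 and O6-C8. None of the drawn bonds breaks outright. C2-N4 drops to a single bond, and C7-C8 drops to a single bond, while N4-O6 is drawn single on both sides. The step drawn here, read from left to right, is a 1,3-dipolar cycloaddition of a nitrone to an alkene.

Check the atoms one at a time. In `C/[CH:2]=[N+:4](/C)[O-:6]`, C2 bears a methyl group and a hydrogen, N4 bears a methyl group and O6, and the formal charges stand positive on N4 and negative on O6. In `CCC(=O)/[CH:8]=[CH:7]\C`, C7 bears a methyl group and C8 bears the propanoyl group. The drawing joins C2 to the methyl-bearing C7, and O6 to C8, the carbon next to the carbonyl group. Follow the ring round in `CCC(=O)[C@@H:8]1[O:6][N:4](C)[C@H:2](C)[C@@H:7]1C`: C2, N4, O6, C8, C7, then back to C2, five atoms, with both formal charges gone. The calculated transition state is exo, with the propanoyl group as the reference, and s-cis at the carbonyl group on C8.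

A figure needs its terms fixed. What follows is electronic energy at B3LYP-D3(BJ)/def2-SVP in the gas phase, with each barrier counted from the complex of the two partners, wherever nothing else is named. Bond orders are Wiberg bond orders in the IAO basis and charges are IAO charges. The path has a single stage.

Where, then, does the transition state lie? The transition state comes at 49% of the stretch of the path in which the bonds change. And by the other yardstick, the bond orders of C2-C7 and O6-C8? The two forming bonds have made 42% of their change in bond order at the transition state, on average: by that measure (under 40% early, over 60% late) it is central; where it lies on the way, in per cent of the stretch, is another measure.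

What do those two pairs of atoms, C2 with C7 and O6 with C8, show at the top of the climb? The point at 49% of the stretch of the path in which the bonds change has an electronic energy at B3LYP-D3(BJ)/def2-SVP in the gas phase of 17.7 kcal/mol above the complex of the two partners, with 2.04 Å for C2-C7 (bond order 0.49), 2.22 Å for O6-C8 (0.31).

How high is the climb from the complex, and what does a second level make of it? The calculation puts the climb at a 17.7 kcal/mol barrier at B3LYP-D3(BJ)/def2-SVP in the gas phase, in electronic energy, above the complex of the two partners. Beside it stands a 21.9 kcal/mol barrier at ωB97M-V/def2-TZVP//B3LYP-D3(BJ)/def2-SVP in the gas phase, in electronic energy, above the complex of the two partners.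

Now C2-C7 and O6-C8 again, on the other side of the top: what lengths are found there? The point at 98% of the stretch of the path in which the bonds change has an electronic energy at B3LYP-D3(BJ)/def2-SVP in the gas phase of 5.1 kcal/mol below the complex of the two partners, with 1.57 Å for C2-C7 (bond order 0.94), 1.62 Å for O6-C8 (0.83).

From the point at 98% of that stretch the energy has 5.7 kcal/mol yet to fall to the minimum at the product end of the path. The step comes out at a reaction energy of -10.8 kcal/mol at B3LYP-D3(BJ)/def2-SVP in the gas phase, in electronic energy, between the minima at the two ends of the path.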